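In `C[N-:4][N+:9]#[C:3]c1ccccc1F`, the methyl group sits on N4 and an aryl group sits on C3, with N9 between them in a chain of three atoms. In the partner, the cyclobutanone `C1C[C:5](=[O:2])C1`, the carbonyl carbon C5 is a member of a four-membered ring and carries O2. The reaction as drawn is `C[N-:4][N+:9]#[C:3]c1ccccc1F.C1C[C:5](=[O:2])C1>>C[N:4]1[N:9]=[C:3](c2ccccc2F)[O:2][C:5]12CCC2`. Two bonds form, C3-O2 and N4-C5, while O2-C5 drops to a single bond and C3-N9 drops from a triple to a double bond. The atoms N4, N9, C3, O2 and C5 end up in a five-membered ring, and C5 becomes a spiro centre shared with the four-membered ring.

Two members are compared. One carries a 2-fluorophenyl group on C3, with one fluorine on the ring carbon adjacent to the point of attachment. The other carries a pentafluorophenyl group, with fluorine at all five free ring positions, as in `C[N-:4][N+:9]#[C:3]c1c(F)c(F)c(F)c(F)c1F`. The ketone and the methyl group stay the same. The change stands directly on C3, an atom that gains a bond, and N4, which takes up the other new bond, stands beyond N9. What does this exchange do to the barrier? Does it reach C3-O2, and does it reach N4-C5 at the other end of the chain? Where does each member end?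

For the energies that now enter, here the level is ωB97M-V/def2-TZVP//B3LYP-D3(BJ)/def2-SVP in the gas phase, energies are told in electronic energy and a barrier is measured from the separated molecules, save where something else is named. On the barrier itself, going from the pentafluorophenyl member to the 2-fluorophenyl member lowers the barrier in electronic energy above the separated molecules at ωB97M-V/def2-TZVP//B3LYP-D3(BJ)/def2-SVP in the gas phase by 4.9 kcal/mol, from 7.9 kcal/mol to 3.0 kcal/mol.

The transition state of each member has the reacting atoms in a ring of five. The bond to examine next is C3-O2, on the atom that bears the group. For this bond, C3-O2 at the transition state of the pentafluorophenyl member, 2.06 Å, is shorter than that bond at the transition state of the 2-fluorophenyl member, 2.10 Å. N4-C5 lies at the other end of the chain. How far has each bond come? By bond order is meant the Wiberg bond order in the IAO basis, at B3LYP-D3(BJ)/def2-SVP. The two members are about the same in the N4-C5 distance, the share of its change in bond order that C3-O2 has made and the share of its change in bond order that N4-C5 has made, all at the transition state. On the position along the path, the transition state is early in both members.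

The step ends at `C[N:4]1[N:9]=[C:3](c2ccccc2F)[O:2][C:5]12CCC2` for one member and at `C[N:4]1[N:9]=[C:3](c2c(F)c(F)c(F)c(F)c2F)[O:2][C:5]12CCC2` for the other, each with the new ring in place and the aryl group on C3. Between the two ends of the step, the reaction energy in electronic energy between the separate, relaxed molecules of the two sides at ωB97M-V/def2-TZVP//B3LYP-D3(BJ)/def2-SVP in the gas phase for the pentafluorophenyl member, -53.6 kcal/mol, is higher than that for the 2-fluorophenyl member, -57.1 kcal/mol. One further comparison of the two barriers comes from the method that produced the geometries. The barrier in electronic energy above the separated molecules at B3LYP-D3(BJ)/def2-SVP in the gas phase for the 2-fluorophenyl member, 0.6 kcal/mol, is lower than that for the pentafluorophenyl member, 4.9 kcal/mol.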